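`COC(=O)c1ccc[c:3]([O:7]/[C:9](C)=[N:2]/C)c1>>COC(=O)c1ccc[c:3]([N:2](C)[C:9](C)=[O:7])c1`

`C/[N:2]=[C:9](\C)[O:7][c:3]1cccc(C2CC2)c1>>C[N:2]([C:9](C)=[O:7])[c:3]1cccc(C2CC2)c1`

The two reactions drawn here belong to one class: read from left to right, each is a Chapman rearrangement.

Both the methoxycarbonyl member and the cyclopropyl member keep the same core from start to finish: a benzene ring with one reacting arm. In each starting molecule, ring carbon C3 carries oxygen O7, and O7 is bonded to C9. C9 carries a methyl group and a double bond to nitrogen N2, which has a methyl group of its own. That arm makes each reactant an aryl imidate. The same four atoms do the work on both sides of the arrow. C3-N2 forms and C3-O7 breaks, so the ring carbon trades oxygen for nitrogen. Within the arm, O7-C9 rises to a double bond and C9-N2 drops to a single bond.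

The one change is a group on the ring. The methoxycarbonyl member has a methyl ester there, attached through its carbonyl carbon. The cyclopropyl member has a three-membered carbon ring there, attached through one of its ring carbons. In both, the group stands meta to C3: it sits on a ring carbon that is neither a reacting atom nor next to C3, with one ring carbon bearing hydrogen between the two. Each product is a tertiary amide. N2 carries the benzene ring, its methyl group and C9, and C9 carries its methyl group and O7 as the carbonyl oxygen.

Either member's barrier starts from the reactant at its lowest located minimum; the kind of energy and the medium stay the same throughout: electronic energy, in the gas phase; each structure is the one optimised at B3LYP-D3(BJ)/def2-SVP, whatever the level of its energy; at 1.0 kcal/mol or less a gap counts as too close to call.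

The barriers at B3LYP-D3(BJ)/def2-SVP are 40.0 kcal/mol for the methoxycarbonyl member and 41.2 kcal/mol for the cyclopropyl member; the methoxycarbonyl member's is the lower by 1.2 kcal/mol.

The methoxycarbonyl member comes to a barrier of 40.4 kcal/mol at ωB97M-V/def2-TZVP, the cyclopropyl member to one of 40.3 kcal/mol, a gap of 0.1 kcal/mol: too close to call.

Set against B3LYP-D3(BJ)/def2-SVP, ωB97M-V/def2-TZVP moves the methoxycarbonyl member's barrier by +0.4 kcal/mol and the cyclopropyl member's by -0.9 kcal/mol; taken as the cyclopropyl member's barrier less the methoxycarbonyl member's, the gap is +1.2 kcal/mol at B3LYP-D3(BJ)/def2-SVP and -0.1 kcal/mol at ωB97M-V/def2-TZVP, a move of 1.3 kcal/mol.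

Among 178 counted pairs that 132 reactions of the class form, a single barrier moves by a median of 0.5 kcal/mol, the gap of a pair by a median of 0.5 kcal/mol, signs left aside; eight of ten gaps keep within 1.0 kcal/mol; where the gap is called at B3LYP-D3(BJ)/def2-SVP, in 99 pairs, the order holds at ωB97M-V/def2-TZVP in 79, turns in none and is too close to call in 20; this pair is among those counted.

With a further pair of the class in view, the gap at B3LYP-D3(BJ)/def2-SVP carries over to ωB97M-V/def2-TZVP as it is, within 1.0 kcal/mol in eight cases of ten; the barriers themselves move no further in this class: 0.5 kcal/mol in the median against 0.5 kcal/mol; how true either level is lies outside these numbers.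

Worked on this pair: a move of 1.3 kcal/mol, beyond the 1.0 kcal/mol that eight of ten keep; the order of the two is called at B3LYP-D3(BJ)/def2-SVP and too close to call at ωB97M-V/def2-TZVP.

How often such an estimate holds was counted on some computed cases of the class; for further cases it may hold less often.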